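The forecaster saw the structures, the bonds that change, the level, the medium and what was asked, and it saw no number of the calculation. No length, charge or energy of the path was open to it, and this discussion keeps to that one limit when it retells the reasoning.

The step as drawn is `C[C:4](Br)=[CH2:2].FC(F)(F)[C:1](=[O:5])[O:9][OH:7]>>C[C@@:4]1(Br)[CH2:2][O:7]1.FC(F)(F)[C:1]([OH:5])=[O:9]`. The step drawn here, read from left to right, is an epoxidation of an alkene by a peracid (the Prilezhaev reaction). Partner A is `[CH2:2]=[C:4](C)Br`, which bears C2 and C4, and partner B is `[O:5]=[C:1]([O:9][OH:7])C(F)(F)F`, which bears C1, H7, O5, O7 and O9. In the drawing, C4 carries a methyl group and a bromine and is double-bonded to the methylene carbon C2. In partner B, O7 carries H7 and is joined to O9. O9 is joined to C1, which also carries O5 and the trifluoromethyl group. Reading across the arrow, C2-O7, C4-O7 and H7-O5 form, while O7-H7 and O7-O9 break.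

The forecaster reasoned that the trifluoromethyl group on C1 should make partner B a much stronger electrophile. It expected this group to cut the barrier noticeably. The forecaster judged that the methyl group on C4 would donate modestly. It reasoned that the bromine on the same carbon should make the pi bond a poorer nucleophile and raise the barrier again. The forecaster inferred its barrier from the balance of a strongly activated oxidant against a mildly deactivated alkene, counted from the complex of the two partners. The forecaster expected O7-O9 to be stretched well beyond its normal length at the transition state. It thought that H7 should stay essentially on O7, with O7-H7 only slightly lengthened. It reasoned that the hydrogen transfer should complete after the oxygen transfer. The forecaster concluded that the transition state should sit in the middle of the path, with the oxygen-oxygen bond and the new carbon-oxygen bonds each about midway.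

The calculation can now be taken item by item, beginning with the form of the path. The path runs in one stage.

The peroxide link comes next. The path carries partner B from an O7-O9 distance of 1.43 Å at the reactant end of the path to an O7-O9 distance of 1.82 Å at the transition state. The forecast of 1.85 Å for O7-O9 came out 0.03 Å too long, which counts as a hit.

Attention then passes to the proton on O7. Here the path runs from an O7-H7 distance of 0.99 Å at the reactant end of the path to an O7-H7 distance of 1.00 Å at the transition state. On this distance: the forecast of 1.02 Å for O7-H7 came out 0.02 Å too long, which counts as a hit.

The bonds that O7 makes to the alkene carbons are the next question. C2-O7 at the transition state, 1.98 Å, is shorter than C4-O7, 2.32 Å. The path closes with a C2-O7 distance of 1.45 Å at the product end of the path and a C4-O7 distance of 1.41 Å. At the other end of partner B, O7-H7 at the transition state, 1.00 Å, is shorter than H7-O5, 1.72 Å. The path closes there with an H7-O5 distance of 1.00 Å at the product end of the path.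

Distances alone leave open how far each bond has come, and a second measure is needed. For that measure, the charges are IAO charges and the bond orders are of Wiberg's kind, in the IAO basis, at B3LYP-D3(BJ)/def2-SVP. The bond order of C2-O7 at the transition state, 0.35, is larger than that of C4-O7, 0.18. The bond order of O7-H7 at the transition state, 0.75, is larger than that of O7-O9, 0.52. Around C1 stand a bond order of 1.34 for O9-C1 at the transition state and a bond order of 1.62 for C1-O5. Expressed as progress, O7-O9 stands at 47% of its change in bond order, and C2-O7 stands at 39% of its change in bond order. Of the remaining bonds, C4-O7 stands at 19% of its change in bond order, and H7-O5 stands at 9% of its change in bond order. O7-H7 stands at 7% of its change in bond order. The several forming and breaking bonds have made 24% of their change in bond order on average. As to the place of the saddle point on the path, the blind forecast that the transition state would be central does not hold: the transition state is early.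

The sequence can be stated for particular pairs of bonds and for those alone. Along the path O7-H7 lags behind O7-O9. Along the path C4-O7 lags behind C2-O7. Along the path H7-O5 and O7-H7 change together.

The flow of charge between the molecules is a further matter. Partner A has given up 0.35 e of charge at the transition state, and partner B has taken up 0.35 e of charge at the transition state. Atom by atom, the path runs from O9 with a charge of -0.12 e at the reactant end of the path to O9 with a charge of -0.30 e at the transition state. On the other partner it runs from C2 with a charge of -0.32 e at the reactant end of the path to C2 with a charge of -0.20 e at the transition state.

Only the energies remain. Unless something else is named, an energy here is an electronic energy at M06-2X/def2-TZVP on geometries from B3LYP-D3(BJ)/def2-SVP in the gas phase, and a barrier is counted from the complex of the two partners. The first figure for the climb is a barrier in electronic energy above the complex of the two partners at B3LYP-D3(BJ)/def2-SVP in the gas phase that comes to 17.0 kcal/mol. The cost of reaching the saddle geometry can be split by partner. The 1.9 kcal/mol of electronic energy to distort partner A, the 24.7 kcal/mol of electronic energy to distort partner B and the electronic interaction energy of -17.4 kcal/mol between them add up to the barrier of 9.2 kcal/mol in electronic energy above the separated molecules at B3LYP-D3(BJ)/def2-SVP in the gas phase. One caution: in a basis of this size each partner borrows the other's basis functions once the two are close, which lowers the complex and the transition state by a few kcal/mol against the separated molecules (basis-set superposition). Across the whole step, the calculation has a reaction energy of -61.8 kcal/mol in electronic energy between the minima at the two ends of the path at M06-2X/def2-TZVP//B3LYP-D3(BJ)/def2-SVP in the gas phase. The final figure for the climb is a barrier in electronic energy above the complex of the two partners at M06-2X/def2-TZVP//B3LYP-D3(BJ)/def2-SVP in the gas phase that comes to 28.8 kcal/mol. The blind forecast of 15.0 kcal/mol for the barrier in electronic energy above the complex of the two partners at M06-2X/def2-TZVP//B3LYP-D3(BJ)/def2-SVP in the gas phase came out 13.8 kcal/mol too low. M06-2X/def2-TZVP puts the barriers of this class too high, and here B3LYP-D3(BJ)/def2-SVP happens to be the better guide: in the gas phase it gives this step an electronic barrier of 17.0 kcal/mol above the complex of the two partners.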